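Which way round does `C#[N+][S-]` add across `CC(C)=Cc1ccc(Cl)cc1`, and how high is the barrier each way?

Let us begin with what the drawings show. In `[CH:7]#[N+:4][S-:3]` the carbon C7 carries one hydrogen and is triply bonded to N4. N4 bears a formal positive charge and is joined to S3, which bears a formal negative charge. In `C[C:9](C)=[CH:5]c1ccc(Cl)cc1` the double bond joins C9, which holds two methyl groups, to C5, which holds one hydrogen and the para-chlorophenyl ring. The two ends of the first molecule can meet the two ends of the second in two ways, and both ways give a five-membered ring.

Take each in turn. On the methyl-bearing carbon at sulfur path, C7-C5 forms and S3-C9 forms. Its product is `C[C:9]1(C)[S:3][N:4]=[CH:7][C@H:5]1c1ccc(Cl)cc1`, and around the ring the atoms run C9, S3, N4, C7, C5. The two methyl groups now stand next to sulfur, and the aryl ring stands next to C7. On the methyl-bearing carbon at carbon path, C7-C9 forms and S3-C5 forms. Its product is `C[C:9]1(C)[CH:7]=[N:4][S:3][C@H:5]1c1ccc(Cl)cc1`, and around the ring the atoms run C9, C7, N4, S3, C5. Here the two methyl groups stand next to C7, and the aryl ring stands next to sulfur. Both paths share the rest: C5-C9 drops to a single bond, and C7-N4 goes from the triple bond as drawn to a double bond.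

Before any calculation, the forecaster reasoned that the aryl group and the two methyl groups would steer the alkene's frontier orbital in opposite directions, and that the two effects would roughly cancel. The forecaster thought that the size of the two ends of the dipole would then decide. It reasoned that C7-C9 would be a short bond built at a carbon already holding two methyl groups. It argued that S3-C5 would bring the large sulfur next to the aryl ring. The long sulfur-carbon bond should sit more easily at C9, and the small C7 should reach C5 with less trouble. The forecaster expected that the methyl-bearing carbon at sulfur path would have the lower barrier. It also guessed a definite size for the gap between the two barriers.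

Unless something else is named, an energy here is an electronic energy at ωB97M-V/def2-TZVP on geometries from B3LYP-D3(BJ)/def2-SVP in the gas phase, and a barrier is counted from the separated molecules. As to the direction, the blind forecast that the methyl-bearing carbon at sulfur path would have the lower barrier holds: the barrier in electronic energy above the separated molecules at ωB97M-V/def2-TZVP//B3LYP-D3(BJ)/def2-SVP in the gas phase on the methyl-bearing carbon at carbon path, 12.0 kcal/mol, is higher than that on the methyl-bearing carbon at sulfur path, 10.1 kcal/mol. The blind forecast of 3.0 kcal/mol for the gap by which the methyl-bearing carbon at sulfur path would lie below the other, both barriers taken in electronic energy above the separated molecules at ωB97M-V/def2-TZVP//B3LYP-D3(BJ)/def2-SVP in the gas phase, came out 1.1 kcal/mol too large, which counts as a hit.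

Setting the two paths side by side, the methyl-bearing carbon at sulfur path is favoured over the methyl-bearing carbon at carbon path, of the paths computed, and the barrier in electronic energy above the separated molecules at ωB97M-V/def2-TZVP//B3LYP-D3(BJ)/def2-SVP in the gas phase of the methyl-bearing carbon at sulfur path lies 1.9 kcal/mol below that of the methyl-bearing carbon at carbon path.

What do the two transition states look like? The charges are IAO charges and the bond orders are of Wiberg's kind, in the IAO basis, at B3LYP-D3(BJ)/def2-SVP. Start with the forming bonds: the transition state is early in both paths, and the mean share of their change in bond order that the two forming bonds have made at the transition state of the methyl-bearing carbon at carbon path, 25%, and that at the transition state of the methyl-bearing carbon at sulfur path, 27%, are about the same. A further measure is synchronicity, and here the synchronicity at the transition state of the methyl-bearing carbon at sulfur path, 0.88, is larger than that at the transition state of the methyl-bearing carbon at carbon path, 0.82.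

Now the atoms, beginning at sulfur, where the charge on S3 at the transition state of the methyl-bearing carbon at sulfur path, -0.03 e, is more negative than that at the transition state of the methyl-bearing carbon at carbon path, 0.00 e. The three carbons on the methyl-bearing carbon at sulfur path show C7 with a charge of -0.04 e at the transition state of the methyl-bearing carbon at sulfur path, C5 with a charge of -0.18 e and C9 with a charge of 0.07 e. On the methyl-bearing carbon at carbon path the same three show C7 with a charge of -0.06 e at the transition state of the methyl-bearing carbon at carbon path, C5 with a charge of -0.13 e and C9 with a charge of 0.02 e.

What about the two products? The reaction energy in electronic energy between the separate, relaxed molecules of the two sides at ωB97M-V/def2-TZVP//B3LYP-D3(BJ)/def2-SVP in the gas phase on the methyl-bearing carbon at carbon path, -51.3 kcal/mol, and that on the methyl-bearing carbon at sulfur path, -51.6 kcal/mol, are about the same.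

One final comparison returns to the barriers: the barrier in electronic energy above the separated molecules at B3LYP-D3(BJ)/def2-SVP in the gas phase on the methyl-bearing carbon at carbon path, 6.1 kcal/mol, and that on the methyl-bearing carbon at sulfur path, 5.2 kcal/mol, are about the same.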